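Look at the reacting atoms in `C/[N:9]=[C:5](\C)[O:6][c:3]1cccc(C2CC2)c1>>C[N:9]([C:5](C)=[O:6])[c:3]1cccc(C2CC2)c1` and ask what sits on each of them. As drawn, from left to right, this step is a Chapman rearrangement. What do you have on the left? An imidate. C3 is a carbon of a benzene ring, and its two ring neighbours each bear a hydrogen. A cyclopropyl group stands meta to C3. C3 carries O6, and O6 leads on to C5. C5 bears a methyl group and is double-bonded to N9, and N9 bears a methyl group of its own. What do you have on the right? An amide. N9 carries three carbons: C3, C5 and its methyl carbon. O6 is the carbonyl oxygen on C5, with no link to the ring. Which bond is new? C3-N9 forms. Which bond is gone? C3-O6 breaks. How far apart are the atoms of the new bond on the left? Walk the chain from C3 through O6 and C5 to N9, and you count three bonds. C3 passes from O6 to N9. In the drawing, O6-C5 rises to a double bond and C5-N9 drops to a single bond. Reaction energies are differences between the reactant and the product, each at its lowest located minimum; the geometries come from B3LYP-D3(BJ)/def2-SVP and stay the same at both levels; all energies are electronic energies in the gas phase. From B3LYP/def2-SVP to B3LYP-D3(BJ)/def2-SVP this step's reaction energy goes from -19.3 kcal/mol to -21.3 kcal/mol: a shift of -2.0 kcal/mol. In this class, with 151 steps counted, the median shift is -2.4 kcal/mol and eight of ten fall between -3.4 kcal/mol and -1.7 kcal/mol; among those counted, this step lies inside that span. As to a further step of the class, the class's rule gives its reaction energy at B3LYP-D3(BJ)/def2-SVP as the one at B3LYP/def2-SVP less 2.4 kcal/mol, with a margin of 1.0 kcal/mol (how far the span above reaches from its median); the margin is on the shift between the two levels alone, not on how accurate either level is. Applied to this step, the rule turns -19.3 kcal/mol into -21.7 kcal/mol (less 2.4 kcal/mol), where B3LYP-D3(BJ)/def2-SVP gives -21.3 kcal/mol; 0.4 kcal/mol apart, inside the margin.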